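`C[C:4]#[N+:1][CH2-:2].C[C:8]#[C:6]c1ccoc1>>C[C:4]1=[N:1][CH2:2][C:8](C)=[C:6]1c1ccoc1`

`[CH:4]#[N+:1][CH2-:2].C[C:8]#[C:6]c1ccoc1>>C[C:8]1=[C:6](c2ccoc2)[CH:4]=[N:1][CH2:2]1`

Taken from left to right as drawn, the one reaction is a 1,3-dipolar cycloaddition of a nitrile ylide to an alkyne and so is the other.

In both the methyl member and the hydrogen member, the left-hand side holds the same alkyne, whose triple bond C6-C8 carries a furan ring on C6 and a methyl group on C8. Beside it stands a nitrile ylide, a chain of C4, N1 and C2: a triple bond joins C4 to the nitrogen, N1 bears a formal positive charge, and the methylene end C2 bears a formal negative one. The right-hand side of each reaction is a single uncharged molecule with a five-membered ring of C4, N1, C2, C8 and C6. Two bonds are new there, C4-C6 and C2-C8, and no bond is gone. C6-C8 is drawn double on the right-hand side, and the link between C4 and the nitrogen is also drawn double. The one group that is changed stands on C4: the methyl member has a methyl group there, the hydrogen member a hydrogen atom. On each side this group sits directly on an atom whose bonds change: on the left, on the ylide carbon at the triple bond; on the right, on the ring carbon double-bonded to N1 and joined to C6.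

Only the level changes; the reaction energies stay electronic and in the gas phase; at neither level is a structure relaxed again: reactants and products stand as optimised at B3LYP-D3(BJ)/def2-SVP; a difference of 1.0 kcal/mol or less is too close to call; above that, the lower reaction energy is the more negative or less positive one; both reaction energies are defined alike: the difference between the separate, relaxed molecules of the two sides, with the left-hand side subtracted.

At M06-2X/def2-TZVP, -89.7 kcal/mol is computed as the reaction energy of the methyl member, -88.5 kcal/mol as that of the hydrogen member: the methyl member is lower in reaction energy by 1.2 kcal/mol.

Taken at ωB97M-V/def2-TZVP, the reaction energy is -95.2 kcal/mol in the methyl member's case and -93.5 kcal/mol in the hydrogen member's: the methyl member is lower in reaction energy by 1.7 kcal/mol.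

The difference, the hydrogen member's reaction energy less the methyl member's, is what a formal exchange would cost or give: the hydrogen member's reaction forwards together with the methyl member's backwards.

As the level changes, the methyl member's reaction energy shifts by -5.5 kcal/mol, the hydrogen member's by -5.0 kcal/mol; with its sign, the difference is +1.2 kcal/mol before and +1.7 kcal/mol after the change, 0.5 kcal/mol apart.

In this class, where 175 pairs of 187 reactions are counted, a pair's difference changes by a median of 0.3 kcal/mol, against 4.8 kcal/mol for a reaction energy alone, both as sizes; in eight pairs out of ten the change is 0.5 kcal/mol or less; 96 pairs can be ranked at M06-2X/def2-TZVP, and at ωB97M-V/def2-TZVP the ranking is unchanged in 85, reversed in none and lost, as too close, in 11; this pair was itself counted.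

If the pair is a new one of this class, estimate the difference at ωB97M-V/def2-TZVP by the one at M06-2X/def2-TZVP; eight times out of ten the two lie within 0.5 kcal/mol; the ranking is kept in 85 of 96 ranked pairs; for a single reaction energy the median shift is 4.8 kcal/mol, two times the difference's 0.3 kcal/mol or more; agreement between the two settings is counted; the accuracy of either level is a separate matter.

Held against that rule, this pair's difference changes by 0.5 kcal/mol, within the rule's 0.5 kcal/mol; the methyl member stays the lower member, at M06-2X/def2-TZVP and at ωB97M-V/def2-TZVP.

How often such an estimate holds was counted on some computed cases of the class; for further cases it may hold less often.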